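Could you walk me through `C[C:3](=[O:4])/[CH:8]=[C:5](/C(F)(F)F)[CH3:6]>>C/[C:3]([OH:4])=[CH:8]/[C:5](C(F)(F)F)=[CH2:6]`: which bonds change, and how high is the barrier?

Let us take it slowly, and begin with what the forecaster could see, and what not. The forecaster could see the structures, the bonds that change, the level and the medium, but it could see no number of the calculation.

Now read the drawing atom by atom, as it did. On the left, C6 is a methyl carbon on C5, and C5 also bears the trifluoromethyl group. C5 is double-bonded to C8, C8 is joined to C3, and C3 carries a methyl group and the carbonyl oxygen O4. On the right, the former H6 sits on O4 and C6 is a methylene end. So H6-C6 breaks and H6-O4 forms. Along the chain, C6-C5 rises to a double bond and C5-C8 drops to a single bond. C8-C3 rises to a double bond and C3-O4 drops to a single bond.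

The step drawn here, read from left to right, is a [1,5] sigmatropic shift of hydrogen from a methyl group, cis to the carbonyl group, to the oxygen of an enone or enal, giving a dienol.

From the structures alone, the forecaster reasoned that H6 must bridge two atoms set apart in the reactant, which would demand energy. A carbonyl oxygen should be a somewhat better landing atom than a carbon, and that should ease the step. The forecaster guessed a figure for the barrier on those grounds. The forecaster reasoned that a conjugated ketone should be more stable than a dienol, so the step should be clearly uphill. The forecaster concluded that the transition state would be late. The forecaster pictured H6 closer to oxygen than to carbon, and it guessed a length for each of the two bonds.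

Now set the forecast aside and take the calculation one item at a time, energies first. Barriers are counted from the minimum at the reactant end of the path; unless something else is named they are given in electronic energy, in the gas phase, at ωB97M-V/def2-TZVP//B3LYP-D3(BJ)/def2-SVP. The step as drawn carries a 9.2 kcal/mol reaction energy in electronic energy between the minima at the two ends of the path at ωB97M-V/def2-TZVP//B3LYP-D3(BJ)/def2-SVP in the gas phase. For the climb, the calculation gives a 32.1 kcal/mol barrier in electronic energy above the minimum at the reactant end of the path at ωB97M-V/def2-TZVP//B3LYP-D3(BJ)/def2-SVP in the gas phase. The blind forecast of 33.0 kcal/mol for the barrier in electronic energy above the minimum at the reactant end of the path at ωB97M-V/def2-TZVP//B3LYP-D3(BJ)/def2-SVP in the gas phase came out 0.9 kcal/mol too high, which counts as a hit.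

Next come the lengths, beginning on the carbon side. The optimised reactant end of the path has an H6-C6 distance of 1.09 Å at the reactant end of the path. The transition state has an H6-C6 distance of 1.40 Å at the transition state. The forecast of 1.40 Å for H6-C6 came out exactly right, which counts as a hit.

Then look at the oxygen side. The transition state has an H6-O4 distance of 1.24 Å. The forecast of 1.25 Å for H6-O4 came out 0.01 Å too long, which counts as a hit. The product end of the path has an H6-O4 distance of 0.97 Å at the product end of the path.

Lengths are one way to read the saddle point, and bonding is another. For the bonds and atoms, the charges are IAO charges and the bond orders are of Wiberg's kind, in the IAO basis, at B3LYP-D3(BJ)/def2-SVP. The transition state carries a bond order of 0.42 for H6-C6 at the transition state and a bond order of 0.43 for H6-O4. Along the chain, the transition state has a bond order of 1.36 for C6-C5 and a bond order of 1.32 for C8-C3. Beside these stand a bond order of 1.42 for C5-C8 and a bond order of 1.43 for C3-O4. On charges, the reactant end has H6 with a charge of 0.18 e at the reactant end of the path, and the transition state has H6 with a charge of 0.27 e at the transition state. For the oxygen, the reactant end has O4 with a charge of -0.40 e at the reactant end of the path, and the transition state has O4 with a charge of -0.41 e at the transition state.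

Last, take the two bonds to H6 as fractions of their whole change. H6-C6 stands at 56% of its change in bond order, and H6-O4 stands at 51% of its change in bond order. On average the two forming and breaking bonds stand at 53% of their change in bond order. H6-C6 and H6-O4 are about equally far along at the transition state. The calculation assigns a synchronicity of 0.95 at the transition state. Along the path the bonds change in one stage. As for the look of the transition state, the blind forecast that the transition state would be late does not hold: the saddle point is central.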